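What has to happen to the bonds in `C[B:4](C)[C@@H:1]1[CH:7]=[CH:9][CH:8]=[C:5]1c1cc(F)cc(F)c1>>C[B:4](C)[C@:5]1(c2cc(F)cc(F)c2)[CH:1]=[CH:7][CH:9]=[CH:8]1`, and how high is the barrier of this step?

Start with the two bonds at boron: B4-C5 has to be made and B4-C1 has to be broken. The step drawn here, read from left to right, is a [1,5]-sigmatropic shift of a boryl group around a cyclopentadiene ring.

Now look at the reactant. Its core is a five-membered ring of carbon atoms, and a dimethylboryl group is attached to that ring. The boron B4 carries two methyl groups and one ring carbon, and it has no formal charge. That ring carbon is C1, the one saturated position of the ring: it bears a hydrogen, the boron and its two ring neighbours, C5 and C7. The ring holds two double bonds, C9-C7 and C5-C8, and these are joined through the single bond C8-C9. C5 bears no hydrogen. It carries the difluorophenyl group, a phenyl ring with two fluorine atoms, each meta to the bond that joins this ring to C5. C7, C8 and C9 bear one hydrogen each.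

The double bonds of the ring change places as well. C1-C7 rises to a double bond, and C8-C9 rises to a double bond. C5-C8 drops to a single bond, and C9-C7 drops to a single bond.

What is new in the product is the saturated position at C5, which now bears the boron and the difluorophenyl group on the same carbon. C1 keeps its hydrogen and is now a member of a double bond. The boron keeps its two methyl groups.

Electronic energies in the gas phase, barriers from the reactant at its lowest located minimum; both levels on geometries from B3LYP-D3(BJ)/def2-SVP. 9.7 kcal/mol at B3LYP-D3(BJ)/def2-SVP, 7.5 kcal/mol at ωB97M-V/def2-TZVP: this step's barrier moves by -2.2 kcal/mol between the two. Eight of ten of the 44 steps of its class computed alike show a move between -2.3 kcal/mol and -0.5 kcal/mol, with a median of -1.2 kcal/mol: this step lies inside that span. What to allow for on a next step of this class computed alike: 1.1 kcal/mol around the barrier at B3LYP-D3(BJ)/def2-SVP with the class's median added, as in eight of ten or more of these steps. This step's own sum, 8.5 kcal/mol, misses its barrier at ωB97M-V/def2-TZVP by 1.0 kcal/mol: within the allowance; without the median added the miss is 2.2 kcal/mol; this step is one of the 44 steps counted.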